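My first thought belongs to the forecaster: on seeing an anionic oxygen and a primary alkyl chloride, the forecaster pictured a substitution at saturated carbon, with the oxygen coming in while the chloride departs.

I write down what the drawing tells me. `C[C:6](=O)[O-:3].C[CH2:1][Cl:5]>>C[C:6](=O)[O:3][CH2:1]C.[Cl-:5]`. The bond O3-C1 forms. The bond C1-Cl5 breaks. An ester and a chloride ion come out. I name the players: partner A is `C[C:6](=O)[O-:3]`, which bears O3 and C6, and partner B is `C[CH2:1][Cl:5]`, which bears C1 and Cl5.

Now the forecaster's argument for the barrier. The forecaster reasoned that the negative charge of the anion is spread over two oxygens, so that it should be a middling nucleophile. The forecaster judged chloride to be a fair leaving group. It reasoned that the methyl group on the attacked carbon should push the barrier up a little. The forecaster thought that the polar medium would steady the starting complex better than the saddle point, which should add something to the climb. From these points the forecaster inferred its value for the barrier.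

Then the geometry. The forecaster expected the breaking bond to be clearly stretched beyond its normal length. It expected the forming bond to be still well above the length it would have in the ester. The forecaster assumed that both bonds would stand at about the middle of their change, and it concluded that the transition state would be central.

That is the forecast. I turn to the calculation and start with the shape of the path: the path runs in one stage.

Next I look at the breaking bond. The optimised structures have C1-Cl5 measuring 1.84 Å at the reactant end of the path and C1-Cl5 measuring 2.35 Å at the transition state. On this stretched bond, the forecast of 2.35 Å for C1-Cl5 came out exactly right, which counts as a hit.

I move to the forming bond. The saddle point shows O3-C1 measuring 2.20 Å, and the path ends with O3-C1 measuring 1.45 Å at the product end of the path. The blind forecast of 2.00 Å for O3-C1 at the transition state came out 0.20 Å too short.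

Lengths are one measure. I want bond orders too, and I fix the terms: by bond order is meant the Wiberg bond order in the IAO basis, by charge the IAO charge, at B3LYP-D3(BJ)/ma-def2-SVP (with p functions on hydrogen). At the saddle point I find a bond order of 0.26 for O3-C1 at the transition state and a bond order of 0.46 for C1-Cl5. In terms of progress, O3-C1 has made 29% of its change in bond order, and C1-Cl5 has made 51% of its change in bond order. I also note the mean: on average the two forming and breaking bonds stand at 40% of their change in bond order. Concerning the position of the saddle point along the path, the blind forecast that the transition state would be central does not hold: this is an early transition state.

How does the charge move? On the leaving atom the calculation has -0.20 e on Cl5 at the reactant end of the path and -0.66 e on Cl5 at the transition state. On the attacking atom there is -0.73 e on O3 at the reactant end of the path and -0.61 e on O3 at the transition state. Between the molecules, partner A has given up 0.22 e of charge at the transition state.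

Only the energies remain. I state the convention: unless something else is named, an energy here is an electronic energy at ωB97M-V/def2-TZVP on geometries from B3LYP-D3(BJ)/ma-def2-SVP (with p functions on hydrogen) in a conductor-like polarizable continuum model of acetonitrile, and a barrier is counted from the complex of the two partners; the geometries were optimised in that medium too. Across the whole step I get a reaction energy of -17.9 kcal/mol in electronic energy between the minima at the two ends of the path at ωB97M-V/def2-TZVP//B3LYP-D3(BJ)/ma-def2-SVP (with p functions on hydrogen) in a conductor-like polarizable continuum model of acetonitrile. How high is the climb? The computed answer is a barrier of 19.1 kcal/mol in electronic energy above the complex of the two partners at ωB97M-V/def2-TZVP//B3LYP-D3(BJ)/ma-def2-SVP (with p functions on hydrogen) in a conductor-like polarizable continuum model of acetonitrile. For that height, the blind forecast of 22.0 kcal/mol for the barrier in electronic energy above the complex of the two partners at ωB97M-V/def2-TZVP//B3LYP-D3(BJ)/ma-def2-SVP (with p functions on hydrogen) in a conductor-like polarizable continuum model of acetonitrile came out 2.9 kcal/mol too high.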